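Notes to self, one change. Both reactions start from the same nitrile ylide, `C#[N+][CH2-]`, and a terminal alkyne. The benzyl member as drawn: `[CH:3]#[N+:8][CH2-:6].c1ccc(CC[C:5]#[CH:7])cc1>>c1ccc(CC[C:5]2=[CH:7][CH2:6][N:8]=[CH:3]2)cc1`. In the ylide, C3 is the carbon triply bound to N8, and C6 is the methylene end on N8. In the alkyne, C5 bears the substituent and C7 bears only hydrogen. C3-C5 forms and C6-C7 forms. The product is a five-membered ring. The other alkyne is `[CH:7]#[C:5]COC(=O)OC`, with the same reacting atoms. Both alkynes have a methylene directly on C5. That methylene carries a benzyl group in one member and a methoxycarbonyloxy group in the other, an oxygen bound to a carbonyl. So the change sits one atom out from C5, and no reacting atom carries it directly.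

The forecaster reasoned that the ylide would feed density from its carbanion-like end into the empty orbital of the triple bond. It reasoned that anything pulling density out of that triple bond would lower the barrier. The forecaster expected the benzyl chain to act as a weak donor through its tether. The forecaster thought the oxygen of the methoxycarbonyloxy group would withdraw density inductively and lower the empty orbital. The forecaster expected both effects to be small because a methylene would insulate each group from the alkyne. The methoxycarbonyloxy member should then have the lower barrier by a small gap.

Barriers are counted from the separated molecules; unless something else is named they are given in electronic energy, in the gas phase, at ωB97M-V/def2-TZVP//B3LYP-D3(BJ)/def2-SVP. On the direction of the effect, the blind forecast that the methoxycarbonyloxy member would have the lower barrier holds: the barrier in electronic energy above the separated molecules at ωB97M-V/def2-TZVP//B3LYP-D3(BJ)/def2-SVP in the gas phase for the benzyl member, 8.0 kcal/mol, is higher than that for the methoxycarbonyloxy member, 5.8 kcal/mol. The blind forecast of 1.5 kcal/mol for the gap by which the methoxycarbonyloxy member would lie below the other, both barriers taken in electronic energy above the separated molecules at ωB97M-V/def2-TZVP//B3LYP-D3(BJ)/def2-SVP in the gas phase, came out 0.7 kcal/mol too small, which counts as a hit. As a plain gap between the members, the barrier in electronic energy above the separated molecules at ωB97M-V/def2-TZVP//B3LYP-D3(BJ)/def2-SVP in the gas phase of the methoxycarbonyloxy member lies 2.2 kcal/mol below that of the benzyl member.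

Now the transition states, one bond at a time. The charges are IAO charges and the bond orders are of Wiberg's kind, in the IAO basis, at B3LYP-D3(BJ)/def2-SVP. The group hangs off the methylene on C5. The bond to ask about is C3-C5, and then C6-C7 at the terminal alkyne carbon. The two members are about the same in the share of its change in bond order that C3-C5 has made, the share of its change in bond order that C6-C7 has made and the charge on C5, all at the transition state. At the transition state of the benzyl member, C6-C7 and C3-C5 are about equally far along. The transition state is early in both members.

The two members part at the ylide's carbon ends. Taking those in turn, the charge on C3 at the transition state of the benzyl member, -0.11 e, is more positive than that at the transition state of the methoxycarbonyloxy member, -0.14 e, and the charge on C6 at the transition state of the benzyl member, -0.24 e, is more negative than that at the transition state of the methoxycarbonyloxy member, -0.21 e. The alkyne terminus C7 carries -0.27 e on C7 at the transition state of the benzyl member and, in the other member, -0.25 e on C7 at the transition state of the methoxycarbonyloxy member.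

Now the product end of the step. The reaction energy in electronic energy between the separate, relaxed molecules of the two sides at ωB97M-V/def2-TZVP//B3LYP-D3(BJ)/def2-SVP in the gas phase for the benzyl member, -95.5 kcal/mol, is higher than that for the methoxycarbonyloxy member, -97.6 kcal/mol. To close, the barrier in electronic energy above the separated molecules at B3LYP-D3(BJ)/def2-SVP in the gas phase for the methoxycarbonyloxy member, 3.6 kcal/mol, is lower than that for the benzyl member, 5.4 kcal/mol.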